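In what order do the two new bonds of this ring arrive, and what does the climb to them cost? The step under discussion is `Fc1ccc([N:7]=[N+:3]=[N-:9])cc1.C/[CH:6]=[CH:5]\[N+](=O)[O-]>>C[C@@H:6]1[N:9]=[N:3][N:7](c2ccc(F)cc2)[C@@H:5]1[N+](=O)[O-]`. The step drawn here, read from left to right, is a 1,3-dipolar cycloaddition of an azide to an alkene. Partner A is `[N-:9]=[N+:3]=[N:7]c1ccc(F)cc1`, which bears N3, N7 and N9, and partner B is `C/[CH:6]=[CH:5]\[N+](=O)[O-]`, which bears C5 and C6.

The drawn structures settle the bookkeeping. Two bonds form: N7-C5 and N9-C6. C5-C6 drops to a single bond, and N7-N3 drops to a single bond. The product holds a five-membered ring. N7 carries the fluorophenyl ring, C5 carries the nitro group, and C6 carries the methyl group, while N9 is the terminal nitrogen of the azide. The structures alone leave several matters open. Does the path pass through an intermediate, or do both bonds form in the same step? Does the nitro-bearing carbon or the methyl-bearing carbon bond more readily to its nitrogen?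

On the first matter, the path has a single stage. How long are the forming bonds at the saddle point? N9-C6 at the transition state, 1.98 Å, is shorter than N7-C5, 2.17 Å. The ring at the far end of the path has N7-C5 at 1.42 Å at the product end of the path and N9-C6 at 1.48 Å.

To follow the bonds in electronic terms, charges are IAO charges and bond orders are Wiberg bond orders in the IAO basis, at B3LYP-D3(BJ)/def2-SVP. N7-C5 has made 30% of its change in bond order at the transition state, and N9-C6 has made 46% of its change in bond order. Along the path N7-C5 lags behind N9-C6, and the calculation assigns a synchronicity of 0.79 at the transition state. Where does this point lie between the two ends? On average the two forming bonds stand at 38% of their change in bond order at the transition state, and this is an early transition state. What of the bonds that are being given up? The optimised structure has a bond order of 1.41 for C5-C6 at the transition state and a bond order of 1.40 for N7-N3.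

Which partner supplies electrons? Partner A has given up 0.03 e of charge at the transition state, and partner B has taken up 0.03 e of charge at the transition state.

The question of cost now needs a convention: energies are given in electronic energy at M06-2X/def2-TZVP//B3LYP-D3(BJ)/def2-SVP in the gas phase and a barrier is counted from the separated molecules, unless something else is named. What does it take to bend each partner into shape? The electronic distortion energy of partner B at B3LYP-D3(BJ)/def2-SVP in the gas phase, 9.9 kcal/mol, is smaller than that of partner A, 24.3 kcal/mol. Against this cost stands an electronic interaction energy of -22.6 kcal/mol between the two distorted partners at the transition state at B3LYP-D3(BJ)/def2-SVP in the gas phase.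

How high is the climb itself? The calculation gives a 20.4 kcal/mol barrier at M06-2X/def2-TZVP//B3LYP-D3(BJ)/def2-SVP in the gas phase, in electronic energy, above the separated molecules. Beside it stands an 11.7 kcal/mol barrier at B3LYP-D3(BJ)/def2-SVP in the gas phase, in electronic energy, above the separated molecules. And where does the step end? The ring is reached with a reaction energy of -29.9 kcal/mol at M06-2X/def2-TZVP//B3LYP-D3(BJ)/def2-SVP in the gas phase, in electronic energy, between the separate, relaxed molecules of the two sides.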